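Reading `Clc1cccc([C@@:6]23[CH:10]=[CH:4][C@@H:2]([CH:9]=[CH:7]2)[CH2:8][CH2:1]3)c1>>Clc1cccc(-[c:6]2[cH:10][cH:4][cH:2][cH:9][cH:7]2)c1.[CH2:8]=[CH2:1]` for the bonds to be made and broken: C6-C1 and C2-C8 break, and no bond is made between atoms that were apart. As drawn, from left to right, this step is a retro-Diels-Alder loss of an alkene from a bicyclooctadiene to an arene.

Left side: two bridgehead carbons are linked by three bridges of two carbons each. The bridgeheads are C6 and C2. C6 carries a chlorophenyl group, with the chlorine meta to the point of attachment, and C2 carries a hydrogen. Two of the bridges are alkene units, C10 and C4 in one and C7 and C9 in the other, with C10 and C7 attached to C6, and C4 and C9 attached to C2. The third bridge is a pair of methylene carbons, C1 on C6 and C8 on C2.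

Right side: `Clc1cccc(-[c:6]2[cH:10][cH:4][cH:2][cH:9][cH:7]2)c1` is a biphenyl, two six-membered rings joined by one single bond, with one chlorine on one of the rings. `[CH2:8]=[CH2:1]` is ethene. Atoms C6, C10, C4, C2, C9 and C7 make up the chlorine-free ring of the biphenyl, with C6 as its junction to the chlorinated ring and C2 para to that junction. The ethene is C8 and C1, each with two hydrogens, and C8-C1 rises to a double bond. C6-C10, C6-C7, C4-C2 and C2-C9 gain double-bond character: each is drawn single on the left and as a ring bond of the arene on the right. C10-C4 and C9-C7 are drawn double on the left and as ring bonds of the arene on the right.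

The two levels differ in how the energy is computed, not in the structures: the geometries are those of B3LYP-D3(BJ)/def2-SVP; by reaction energy is meant the difference between the separate, relaxed molecules of the two sides; the comparison is of electronic energies in the gas phase. This step's reaction energy reads -15.5 kcal/mol at B3LYP/def2-SVP and -7.0 kcal/mol at B3LYP-D3(BJ)/def2-SVP, a shift of +8.5 kcal/mol. Over 149 counted steps of this class, the shift has its median at +8.0 kcal/mol; +7.2 kcal/mol to +9.4 kcal/mol holds eight of ten; this step, one of those counted, lies inside that span. For a further step of this class, add 8.0 kcal/mol to the value at B3LYP/def2-SVP, and the result estimates that step's reaction energy at B3LYP-D3(BJ)/def2-SVP; 1.4 kcal/mol is the margin, that span's farthest reach from its median; the margin tells how well the one level can stand in for the other in this class, not how accurate either is. For this step the rule yields -15.5 kcal/mol plus 8.0 kcal/mol, that is -7.5 kcal/mol; the calculation at B3LYP-D3(BJ)/def2-SVP has -7.0 kcal/mol, a gap of 0.5 kcal/mol, inside the margin.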